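`CO[C:9](=[CH2:1])[O:4][CH2:7][C:2]#[C:8]COC(C)=O`

Start with what sits on the reacting atoms. C9 carries a methoxy group, a double bond to the methylene end C1 and a single bond to O4. O4 is joined to the methylene C7, and C7 is bonded to the alkyne carbon C2. The other alkyne carbon, C8, bears a methylene group with an acetate on it. The reaction as drawn is `CO[C:9](=[CH2:1])[O:4][CH2:7][C:2]#[C:8]COC(C)=O>>CO[C:9]([CH2:1][C:8](COC(C)=O)=[C:2]=[CH2:7])=[O:4]`.

As drawn, from left to right, this step is a propargyl Claisen-type [3,3]-sigmatropic rearrangement to an allene.

What has to change? C1-C8 forms and O4-C7 breaks. C9-O4 rises to a double bond and C1-C9 drops to a single bond. C7-C2 rises to a double bond, and C2-C8 goes from the triple bond of the alkyne to a double bond of the allene. At the saddle point the reacting atoms form a ring of six atoms.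

The saddle point and the minima on both sides were optimised at B3LYP-D3(BJ)/def2-SVP. The energies at the other two levels are single points on those geometries. A barrier always belongs to some level, and that leaves two things to check. How high is this barrier at each level? And by how much does each single point differ from the geometry's own level?

Unless something else is named, barriers are counted from the reactant at its lowest located minimum and given in electronic energy, in the gas phase, at B3LYP-D3(BJ)/def2-SVP. The starting figure, from the level that found the geometries, is a barrier of 18.4 kcal/mol above the reactant at its lowest located minimum, in electronic energy at B3LYP-D3(BJ)/def2-SVP in the gas phase. The first single point brings a barrier of 23.4 kcal/mol above the reactant at its lowest located minimum, in electronic energy at M06-2X/6-311+G(d,p)//B3LYP-D3(BJ)/def2-SVP in the gas phase. The second single point brings a barrier of 24.3 kcal/mol above the reactant at its lowest located minimum, in electronic energy at ωB97X-D/def2-TZVP//B3LYP-D3(BJ)/def2-SVP in the gas phase.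

Does the energy of the whole step carry a level's name as well? The geometry's own level assigns the step a reaction energy of -43.8 kcal/mol between the reactant and the product, each at its lowest located minimum, in electronic energy at B3LYP-D3(BJ)/def2-SVP in the gas phase. From the first single point comes a reaction energy of -41.1 kcal/mol between the reactant and the product, each at its lowest located minimum, in electronic energy at M06-2X/6-311+G(d,p)//B3LYP-D3(BJ)/def2-SVP in the gas phase. From the second comes a reaction energy of -43.1 kcal/mol between the reactant and the product, each at its lowest located minimum, in electronic energy at ωB97X-D/def2-TZVP//B3LYP-D3(BJ)/def2-SVP in the gas phase.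

What separates each barrier from the one at the geometry's own level? For the first single point, in electronic energy in the gas phase, the change from B3LYP-D3(BJ)/def2-SVP to M06-2X/6-311+G(d,p)//B3LYP-D3(BJ)/def2-SVP raises the barrier, counted from the reactant at its lowest located minimum, by 5.0 kcal/mol. For the second, in electronic energy in the gas phase, the change from B3LYP-D3(BJ)/def2-SVP to ωB97X-D/def2-TZVP//B3LYP-D3(BJ)/def2-SVP raises the barrier, counted from the reactant at its lowest located minimum, by 5.9 kcal/mol.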